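`CC[n:6]1[n:1][c:2](C(C)C)[o:8][c:7]1=O`

The bonds that have to be broken are C2-O8 and N6-C7, and no bond has to be made: `CC[n:6]1[n:1][c:2](C(C)C)[o:8][c:7]1=O>>CC[N-:6][N+:1]#[C:2]C(C)C.O=[C:7]=[O:8]`. As drawn, from left to right, this step is a loss of carbon dioxide from a 1,3,4-oxadiazol-2(3H)-one to a nitrile imine.

Which atoms make up the reactant? It is `CC[n:6]1[n:1][c:2](C(C)C)[o:8][c:7]1=O`, a five-membered ring that runs N6, N1, C2, O8, C7 and closes back on N6. N6 carries an ethyl group, C2 carries an isopropyl group, and C7 carries a carbonyl oxygen outside the ring.

What do the two breaks cut out of the ring? The piece made of C7, O8 and the carbonyl oxygen is `O=[C:7]=[O:8]`. C7-O8 rises to a double bond.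

What remains of the ring? The open chain of N6, N1 and C2 is `CC[N-:6][N+:1]#[C:2]C(C)C`. C2-N1, a double bond in the ring, rises to a triple bond.

Where do the formal charges stand? The reactant as drawn has none. In the chain, N6 bears a formal negative charge and N1 a formal positive charge. N1 stands between N6 and C2 and has no other neighbour.

The level is B3LYP-D3(BJ)/def2-SVP throughout, and the kind of energy is electronic; the zero of every barrier is the reactant at its lowest located minimum; no structure was relaxed in a solvent model: each such model acts on the gas-phase geometries as they are. For this step the calculation gives a barrier of 53.5 kcal/mol in the gas phase and of 50.9 kcal/mol in a conductor-like polarizable continuum model of toluene: the change of medium shifts the barrier by -2.6 kcal/mol. With 111 steps of this class counted, the barrier shifts by a median of -2.1 kcal/mol, in eight of ten steps by -2.8 kcal/mol to -1.4 kcal/mol; this step belongs to those counted and lies within that span. As for a further step of this class, the barrier in the conductor-like model of toluene is estimated as the one in the gas phase less 2.1 kcal/mol; the margin that goes with the estimate is 0.7 kcal/mol, the span's greatest distance from the median; such a margin leaves the continuum model's own error aside. This step's barrier by the rule is 53.5 kcal/mol less 2.1 kcal/mol, which is 51.4 kcal/mol; computed in the conductor-like model of toluene, the barrier is 50.9 kcal/mol; the gap, 0.5 kcal/mol, lies inside the margin; with nothing taken off the gap would be 2.6 kcal/mol.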